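Of the two new bonds in this step, which has come further by the time the transition state is reached? The step as drawn is `[CH2:3]=[N+:1]=[N-:8].FC(F)(F)[N:7]=[CH2:2]>>FC(F)(F)[N:7]1[N:8]=[N:1][CH2:3][CH2:2]1`. The step drawn here, read from left to right, is a 1,3-dipolar cycloaddition of a diazo compound to an imine. Partner A is `[CH2:3]=[N+:1]=[N-:8]`, which bears N1, C3 and N8, and partner B is `[CH2:2]=[N:7]C(F)(F)F`, which bears C2 and N7.

In the product, N7, N8, N1, C3 and C2 make up a five-membered ring, and the trifluoromethyl group stays on N7. Two bonds have to form to close it: C3-C2 joins the two carbon ends, and N8-N7 joins the terminal nitrogen of partner A to the imine nitrogen of partner B. C3-N1 drops to a single bond, and C2-N7 drops to a single bond. Do these changes run through one stage or several? How far has each new bond come at the saddle point, and which partner gives up charge on the way there? How high is the climb, and where does the step end?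

The path runs in one stage. The optimised saddle point shows lengths of 2.01 Å for C3-C2 and 2.45 Å for N8-N7 at the transition state. In the finished ring the same contacts come to a C3-C2 distance of 1.54 Å at the product end of the path and an N8-N7 distance of 1.39 Å.

By bond order is meant the Wiberg bond order in the IAO basis, by charge the IAO charge, at B3LYP-D3(BJ)/def2-SVP. In those terms the transition state carries a bond order of 0.48 for C3-C2 at the transition state and a bond order of 0.20 for N8-N7. Turning to the two bonds that end up single, the same structure has a bond order of 1.21 for C3-N1 and a bond order of 1.49 for C2-N7. How far has each new bond travelled along its own change? C3-C2 stands at 48% of its change in bond order, and N8-N7 stands at 18% of its change in bond order. At the transition state, N8-N7 is less advanced than C3-C2. And the sequence along the path? Along the path N8-N7 lags behind C3-C2. Where does that place the saddle point between the two ends? This is an early transition state.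

Which partner gives electrons? Partner A has given up 0.28 e of charge at the transition state, and partner B has taken up 0.28 e of charge at the transition state.

For the energies, what follows is free energy (low modes after Grimme, 1 M) at ωB97M-V/def2-TZVP on geometries from B3LYP-D3(BJ)/def2-SVP in the gas phase wherever nothing else is named, with each barrier counted from the complex of the two partners. What does it cost, in electronic energy, to bend each partner into shape? The electronic distortion energy of partner A at B3LYP-D3(BJ)/def2-SVP in the gas phase, 15.2 kcal/mol, is larger than that of partner B, 11.5 kcal/mol. The 15.2 kcal/mol of electronic energy to distort partner A, the 11.5 kcal/mol of electronic energy to distort partner B and the electronic interaction energy of -20.7 kcal/mol between them add up to the barrier of 6.0 kcal/mol in electronic energy above the separated molecules at B3LYP-D3(BJ)/def2-SVP in the gas phase.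

How high is the climb from the complex? The calculation gives the step a barrier in free energy (low modes after Grimme, 1 M) above the complex of the two partners at ωB97M-V/def2-TZVP//B3LYP-D3(BJ)/def2-SVP in the gas phase that comes to 13.8 kcal/mol. In the same calculation, the ring closes with a reaction energy of -19.4 kcal/mol in free energy (low modes after Grimme, 1 M) between the minima at the two ends of the path at ωB97M-V/def2-TZVP//B3LYP-D3(BJ)/def2-SVP in the gas phase.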